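`Brc1ccc(C[C:4]#[CH:3])cc1.Cl[B:8](Cl)[Cl:7]`

Reacting atoms first, as drawn: C3 bears one hydrogen, C4 bears a methylene group, and B8 bears three chlorines, one of them Cl7, in `Brc1ccc(C[C:4]#[CH:3])cc1.Cl[B:8](Cl)[Cl:7]>>Cl[B:8](Cl)/[CH:3]=[C:4](/Cc1ccc(Br)cc1)[Cl:7]`.

As drawn, from left to right, this step is a haloboration of an alkyne, boron and the halogen adding to one side over four centres.

The left side has two molecules. One is a terminal alkyne with the triple bond C3-C4; its methylene group links C4 to a benzene ring, and that ring carries a bromine para to the methylene. The other is boron trichloride, with B8 at its centre. The right side has one molecule, an alkene with boron on one end and chlorine on the other. C3-C4 is a triple bond on the left side and a double bond on the right. C3-B8 forms, a new bond from the terminal carbon to boron. C4-Cl7 forms at the carbon that bears the methylene. B8-Cl7 breaks, and Cl7 passes from B8 to C4. On the product side, B8 has two chlorines and C3 as its three partners. The double bond is drawn with B8 and Cl7 cis, which places the methylene trans to B8 and cis to the hydrogen on C3.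

Reaction energies are differences between the separate, relaxed molecules of the two sides; the two levels differ in how the energy is computed, not in the structures: the geometries are those of B3LYP-D3(BJ)/def2-SVP; the comparison is of electronic energies in the gas phase. For this step the calculation gives a reaction energy of -18.6 kcal/mol at M06-2X/def2-TZVP and of -20.1 kcal/mol at ωB97M-V/def2-TZVP; the shift is -1.5 kcal/mol. In this class, with 87 steps counted, the median shift is -1.3 kcal/mol, with eight of ten between -1.8 kcal/mol and -0.6 kcal/mol; this step is among those counted and lies inside that span. For a further step of this class, the class's rule gives that step's reaction energy at ωB97M-V/def2-TZVP as the one at M06-2X/def2-TZVP less 1.3 kcal/mol, allowing 0.7 kcal/mol (how far that span reaches from its median); such a margin covers the move from one level to the other and says nothing of the error left at the second; a margin of more than half the median (0.7 kcal/mol on 1.3 kcal/mol) leaves the sign of the shift settled in eight cases of ten and its size open between -1.8 kcal/mol and -0.6 kcal/mol: what carries over is which way, not how far. On this step: -18.6 kcal/mol less 1.3 kcal/mol gives -19.9 kcal/mol; the value computed at ωB97M-V/def2-TZVP is -20.1 kcal/mol, 0.2 kcal/mol away, inside the margin; without the median shift the two values lie 1.5 kcal/mol apart.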